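Take the step as drawn: `C=CCN1CCC2(CC1)c1c(ccc(OC[CH:4]=[CH2:5])[c:9]1)C(C)(C)O[C@H]2CC>>C=CCN1CCC2(CC1)c1c(ccc3[c:9]1[C@H:4]([CH2:5])CO3)C(C)(C)O[C@H]2CC`. What sits on the reacting atoms? C9 is a carbon of the benzene ring, it carries no hydrogen, and it bears the radical. One neighbour of C9 holds the allyloxy oxygen, and the other neighbour holds the quaternary spiro carbon. C4 is the inner alkene carbon of the allyl group, joined through a methylene to that oxygen, and C5 is its terminal methylene.

As drawn, the step is an attack of an aryl radical on an allyl group that closes a five-membered ring.

Which bonds change? C4-C9 forms and C5-C4 falls to a single bond, and the product carries its radical on C5.

What would you forecast from the structures alone? The forecaster reasoned that aryl radicals add very fast to alkenes. It expected the ether tether to hold C4 near the radical orbital. The forecaster thought the main cost would be alignment and the beginning pyramidalization of C4. The frozen allyl rotors should add to the free energy of activation, and the spiro carbon might press against the incoming vinyl group. The forecaster expected a strongly exothermic closure and an early transition state, so the forming bond should stay long.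

Now look at the transition state. The saddle point shows a C4-C9 distance of 2.24 Å in the transition structure, next to C5-C4 at 1.35 Å in the transition structure. Beside those numbers stand C5-C4 at 1.32 Å in the path's first minimum, C5-C4 at 1.48 Å at the product end of the path and C4-C9 at 1.56 Å at the end of the path. On the forming bond, the blind forecast of 2.30 Å for C4-C9 at the saddle point is 0.06 Å longer than the calculated value.

How high is the climb? The origin of energies and geometries is OrbMol v2, which is a neural network potential. The zero is the reactant-side minimum, with gas-phase free energy (298 K and 1 atm, Grimme's treatment of low modes). The computation gives a barrier of 4.9 kcal/mol. The blind guess of 6.0 kcal/mol for the barrier lies 1.1 kcal/mol over the calculated value. The path started from one starting conformer.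

And where does the step finish? It closes with a -19.2 kcal/mol reaction energy from one end of the path to the other. The potential imitates ωB97M-V in def2-TZVPD.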